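On seeing `COCc1cccc[n:3]1.[CH2:6]1[O:7][O:2]1>>COCc1cccc[n+:3]1[O-:7].[CH2:6]=[O:2]` the forecaster thought of an oxygen atom passing from the three-membered ring to the pyridine nitrogen. The step drawn here, read from left to right, is an oxidation of a pyridine at nitrogen to its N-oxide by a dioxirane. Partner A is `COCc1cccc[n:3]1`, which bears N3, and partner B is `[CH2:6]1[O:7][O:2]1`, which bears O2, C6 and O7. Partner A is a six-membered ring with a methoxymethyl group on the carbon next to N3, and N3 carries no oxygen as drawn. Partner B is a three-membered ring of C6, O7 and O2. Across the arrow N3-O7 forms, O7-O2 breaks and O7-C6 breaks, and O2-C6 rises to a double bond in the second product.

The forecaster reasoned that the lone pair of N3 would attack O7 along the axis of the oxygen-oxygen bond. It reasoned that the ring would give way under such an attack. The forecaster expected O7-O2 to lengthen most and to stretch well beyond its normal length. It expected O7-C6 to stretch only slightly, since that cleavage should come behind the oxygen-oxygen cleavage. The forecaster judged the parent dioxirane very reactive, and it expected a barrier below those of most oxygen transfers to nitrogen. It reasoned that both products should be far more stable than the dioxirane and that the step should run strongly downhill. It concluded that such a step should pass through an early transition state resembling the reactants. The forecaster pictured the nitrogen still rather far from O7 at that point, with only the oxygen-oxygen bond clearly engaged.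

The optimised saddle point has a single imaginary frequency of 426i cm-1, and the path has a single stage. For the oxygen-oxygen bond the calculation starts from O7-O2 measuring 1.49 Å at the reactant end of the path and arrives at O7-O2 measuring 1.94 Å at the transition state. The forecast of 1.85 Å for O7-O2 was 0.09 Å too short, which counts as a hit. The other ring bond of this oxygen appears with O7-C6 measuring 1.38 Å at the reactant end of the path and then with O7-C6 measuring 1.45 Å at the transition state. The forecast of 1.45 Å for O7-C6 was exactly right, which counts as a hit. The bond being made stands with N3-O7 measuring 1.79 Å, against N3-O7 measuring 1.28 Å at the product end of the path.

On how far each bond has come at that point, by bond order is meant the Wiberg bond order in the IAO basis, by charge the IAO charge, at B3LYP-D3(BJ)/def2-SVP. N3-O7 stands at 41% of its change in bond order at the transition state, O7-O2 stands at 55% of its change in bond order, and O7-C6 stands at 13% of its change in bond order. The three forming and breaking bonds have made 36% of their change in bond order on average. The blind forecast that the transition state would be early holds: the transition state is early. Between the two breaking bonds, the bond order of O7-O2 at the transition state, 0.45, is smaller than that of O7-C6, 0.84, and along the path O7-O2 changes before O7-C6. N3-O7 is further along than O7-C6 at the transition state. The motion across the saddle point is shared among the same bonds. N3-O7 makes up 50% of the stretching of the three forming and breaking bonds in the imaginary mode, O7-O2 makes up 39% of the stretching of the three forming and breaking bonds in the imaginary mode, and O7-C6 makes up 10% of the stretching of the three forming and breaking bonds in the imaginary mode.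

Between the partners, partner A has given up 0.48 e of charge at the transition state, and partner B has taken up 0.48 e of charge at the transition state. The nitrogen shows a charge of -0.30 e on N3 at the reactant end of the path and then a charge of -0.03 e on N3 at the transition state. The oxygen left on carbon shows a charge of -0.23 e on O2 at the reactant end of the path and then a charge of -0.48 e on O2 at the transition state. Among the frontier orbitals, the gap from the HOMO of partner A to the LUMO of partner B at B3LYP-D3(BJ)/def2-SVP, 6.1 eV, is smaller than the gap from the HOMO of partner B to the LUMO of partner A at B3LYP-D3(BJ)/def2-SVP, 6.8 eV.

Energy remains to be discussed, and here the level is ωB97M-V/def2-TZVP//B3LYP-D3(BJ)/def2-SVP in the gas phase, energies are told in enthalpy and a barrier is measured from the complex of the two partners, save where something else is named. The electronic distortion energy of partner A at B3LYP-D3(BJ)/def2-SVP in the gas phase, 1.7 kcal/mol, is smaller than that of partner B, 32.1 kcal/mol. Set against this distortion stands an electronic interaction energy of -26.0 kcal/mol between the two distorted partners at the transition state at B3LYP-D3(BJ)/def2-SVP in the gas phase. The two ends of the path are separated by a reaction energy that comes to -32.6 kcal/mol in enthalpy between the minima at the two ends of the path at ωB97M-V/def2-TZVP//B3LYP-D3(BJ)/def2-SVP in the gas phase. The climb itself comes out as a 22.2 kcal/mol barrier in enthalpy above the complex of the two partners at ωB97M-V/def2-TZVP//B3LYP-D3(BJ)/def2-SVP in the gas phase. The blind forecast of 12.0 kcal/mol for the barrier in enthalpy above the complex of the two partners at ωB97M-V/def2-TZVP//B3LYP-D3(BJ)/def2-SVP in the gas phase was 10.2 kcal/mol too low.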